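Bonds to make and break in `[O:6]=[CH2:7].[H]/N=[CH:1]\[CH2:2]/C(C)=N/[H]>>[H]/N=[CH:1]\[O:6][CH2:7][CH2:2]/C(C)=N/[H]`: C7-C2 and C1-O6 form, C2-C1 breaks. This step is classed by the bonds that change in it: a carbon-carbon bond forms, a carbon-oxygen bond forms, a carbon-carbon bond breaks and a carbon-oxygen double bond becomes a single bond; the other members are steps that start from two molecules, taken from a public data set and computed anew, that share this pattern. For the class it counts which bonds change and which of them share an atom, nothing else in the molecules; no member has more than 10 non-hydrogen atoms.

Now the two molecules, for my own later reading. The small one is formaldehyde, `[O:6]=[CH2:7]`: O6 is doubly bonded to C7, and C7 carries two hydrogens. The other is an open chain with an imine at each end, `[H]/N=[CH:1]\[CH2:2]/C(C)=N/[H]`. C1 is an imine carbon: it carries one hydrogen, a double bond to a nitrogen with its own hydrogen, and a single bond to C2. C2 is a methylene carbon, and its second carbon neighbour is the other imine carbon, the one with the methyl group. The reacting atoms are C1, C2, C7 and O6. On C2, C2-C1 breaks and C7-C2 forms, so C7 takes the place of C1 there. On C1, the lost carbon is replaced by oxygen: C1-O6 forms. C7-O6 drops to a single bond. At the saddle point the reacting atoms form a ring of four atoms. What is new in the product, `[H]/N=[CH:1]\[O:6][CH2:7][CH2:2]/C(C)=N/[H]`, is an oxygen in the open chain: C1 now bears O6, and C7 is a methylene carbon joining O6 to C2.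

In this class two molecules meet at the saddle point; level, geometries and harmonic frequencies: B3LYP-D3(BJ)/def2-SVP; ideal gases, 298.15 K, 1 atm each; barriers count from the separated molecules. From electronic to Gibbs free energy a barrier adds three changes: zero-point energy, thermal enthalpy, and entropy times minus the temperature. The electronic barrier of this step, 76.3 kcal/mol, becomes 86.7 kcal/mol in free energy: the correction amounts to +10.4 kcal/mol. The entropy term alone comes to +11.4 kcal/mol: at the saddle point two molecules move as one unit, and free motion has turned into vibration. Among 72 steps of this class the correction runs from +11.1 kcal/mol to +15.2 kcal/mol in four cases of five, with +13.2 kcal/mol as its median; the step told here lies under that range. To estimate a further step of this class, add 13.2 kcal/mol to its electronic barrier and expect to be within 2.1 kcal/mol, as for at least four in five counted steps. 76.3 kcal/mol plus 13.2 kcal/mol makes 89.5 kcal/mol; computed: 86.7 kcal/mol; the gap, 2.8 kcal/mol, lies outside the margin.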